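Which of the two new bonds gets going first when these two molecules close a ring?

Start from the drawing: `[CH:8]#[N+:6][CH2-:1].C[C:9](C(F)(F)F)=[O:3]>>C[C@:9]1(C(F)(F)F)[CH:8]=[N:6][CH2:1][O:3]1`. The step drawn here, read from left to right, is a 1,3-dipolar cycloaddition of a nitrile ylide to a carbonyl group. Partner A is `[CH:8]#[N+:6][CH2-:1]`, which bears C1, N6 and C8, and partner B is `C[C:9](=[O:3])C(F)(F)F`, which bears O3 and C9.

Partner A is a three-atom chain: C8 carries one hydrogen and is triply bonded to N6, and N6 is singly bonded to the methylene end C1. N6 carries the formal positive charge and C1 the formal negative one. In partner B, C9 is the carbonyl carbon, doubly bonded to O3, and it also bears a methyl group and a trifluoromethyl group. Comparing the two sides, C8-C9 forms and C1-O3 forms. C9-O3 drops to a single bond, and N6-C8 drops to a double bond. The product is a five-membered ring holding one oxygen and one nitrogen. C9 keeps its methyl and trifluoromethyl groups.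

Open points for the saddle point: how long are the two forming bonds there, how far has each come, and which partner hands charge to which?

Conventions for later: charges are IAO charges and bond orders are Wiberg bond orders in the IAO basis, at B3LYP-D3(BJ)/def2-SVP.

The saddle point shows 2.12 Å for C8-C9 and 2.47 Å for C1-O3 at the transition state. Compare the product end, with C8-C9 at 1.53 Å at the product end of the path and C1-O3 at 1.43 Å. In terms of bond order, the bond order of C8-C9 at the transition state, 0.35, is larger than that of C1-O3, 0.15. Against the product bonds, C8-C9 has covered 32% of the way to its product bond order at the transition state, while C1-O3 has covered 14% of the way to its product bond order. As for the sequence, along the path C8-C9 changes before C1-O3. Where on the path does this sit? The saddle point is early, and the path has a single stage. What moves in the saddle-point mode? The calculation finds a single imaginary frequency of 243i cm-1, and C8-C9 makes up 61% of the stretching of the two forming bonds in the imaginary mode.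

Which partner gives electrons? Partner A has given up 0.30 e of charge at the transition state, and partner B has taken up 0.30 e of charge at the transition state.

Now energies, and the ground rules for them: what follows is electronic energy at ωB97M-V/def2-TZVP on geometries from B3LYP-D3(BJ)/def2-SVP in the gas phase wherever nothing else is named, with each barrier counted from the separated molecules. What does it cost to bend each partner into shape? The electronic distortion energy of partner A at B3LYP-D3(BJ)/def2-SVP in the gas phase, 8.5 kcal/mol, and that of partner B, 9.0 kcal/mol, are about the same. And what comes back once the bent partners meet? Here the calculation has an electronic interaction energy of -22.8 kcal/mol between the two distorted partners at the transition state at B3LYP-D3(BJ)/def2-SVP in the gas phase.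

How high is the step itself? The calculation gives a barrier of -3.8 kcal/mol in electronic energy above the separated molecules at ωB97M-V/def2-TZVP//B3LYP-D3(BJ)/def2-SVP in the gas phase. Beside it stands a barrier of 2.4 kcal/mol in electronic energy above the complex of the two partners at ωB97M-V/def2-TZVP//B3LYP-D3(BJ)/def2-SVP in the gas phase. The separated molecules first bind to a complex that lies 6.2 kcal/mol below them; the saddle point lies above that complex and below the separated molecules: hence the minus sign.

Where does the step end? It ends with a -64.5 kcal/mol reaction energy in electronic energy between the separate, relaxed molecules of the two sides at ωB97M-V/def2-TZVP//B3LYP-D3(BJ)/def2-SVP in the gas phase.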